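At what point of its path does the saddle point of the step `c1ccc(CC[C:9]#[CH:6])cc1.C[BH:3]C>>C[B:3](C)/[CH:6]=[CH:9]/CCc1ccccc1` lie, and where does that place the step among its like?

The bonds to be made are C6-B3 and C9-H3, and the bond to be broken is B3-H3. As drawn, from left to right, this step is a hydroboration of an alkyne by a free monomeric borane, boron and hydrogen adding to one side over four centres.

Two molecules enter. The alkyne, `[CH:6]#[C:9]CCc1ccccc1`, is a terminal one: C6 is its end carbon and bears one hydrogen, and C9 is its inner carbon and bears a chain of two methylene groups. The phenyl ring stands on the second methylene group, counted from C9. The borane, `C[BH:3]C`, is dimethylborane: B3 bears two methyl groups and H3, and these three are all the bonds it has.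

Four atoms carry the drawn changes: C6, C9, B3 and H3. Between the two reacting carbons, C6-C9 is drawn as a triple bond in the alkyne and as a double bond in the product. Boron goes to C6, the carbon with the hydrogen, and H3 goes to C9, the carbon with the chain. Each of the two alkyne carbons thus takes up one new partner, and both new partners come from the same borane.

The product, `C[B:3](C)/[CH:6]=[CH:9]/CCc1ccccc1`, is an alkenylborane. In it C6 bears B3 and the hydrogen it had in the alkyne, and C9 bears the former H3 and the chain. B3 keeps both methyl groups and again has three bonds, now to two methyl carbons and to C6. The double bond is drawn with B3 and the chain on opposite sides, which places B3 and H3 on the same side.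

Next to the reacting atoms stand methyl carbons on boron and a methylene carbon on C9, and the step holds no heteroatom besides boron. In the product each of C6 and C9 bears one hydrogen, and the carbon chain runs intact from C6 to the phenyl ring.

A bond's progress is the share made of its change in Wiberg bond order from end to end of the path; the energies, electronic, in the gas phase, at B3LYP-D3(BJ)/def2-SVP, count from the complex of the two partners. The barrier comes to 4.5 kcal/mol, the reaction energy to -48.6 kcal/mol. The saddle point in numbers: C6-B3 1.75 Å (bond order 0.58), C9-H3 1.85 Å (bond order 0.12) and B3-H3 1.25 Å (bond order 0.76). On the mean the three forming and breaking bonds have come 29% of their way at the saddle point; the 92 steps of its class computed alike show a median of 28%, eight of ten between 21% and 34%: this step lies inside that span. Up to a reaction energy of -48.9 kcal/mol, their median, these steps make up the more downhill half, with saddle points at a median of 26%; the other half at 29%: 3 points apart, the more downhill half the less far along, but step by step the tie is weak (a correlation of +0.27 between reaction energy and progress; under +0.50): in this class the two halves do not part clearly; this step is of the less downhill half. Beside two other classes computed alike, from the most downhill on, each with its median reaction energy and the median of how far the bonds have come at its saddle points: this step's class, 92 steps: -48.9 kcal/mol, 28%; a [2+2] cycloaddition of two ketenes to a 4-alkylidene beta-lactone (the diketene type), 119 steps: -30.8 kcal/mol, 33%; a 1,5-shift of a silyl group between the two oxygens of a silyl enol ether of a 1,3-dicarbonyl compound, 49 steps: +0.7 kcal/mol, 50%. Within 7 points of the median of this step's class: there lie eight of ten or more of its steps, and so much a next step of the class has to allow for.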